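On seeing the two structures, the forecaster thought of a cycloaddition between a four-carbon diene and a two-carbon alkene. The drawn reaction is `Cl/[CH:9]=[CH:5]/[CH:8]=[CH2:3].O=C[CH:4]=[CH2:2]>>O=C[C@@H:4]1[C@H:9](Cl)[CH:5]=[CH:8][CH2:3][CH2:2]1`. To settle the names, partner A is `[CH2:3]=[CH:8]/[CH:5]=[CH:9]/Cl`, which bears C3, C5, C8 and C9, and partner B is `[CH2:2]=[CH:4]C=O`, which bears C2 and C4. Two bonds form, C3-C2 and C9-C4, and a six-membered carbocycle results. C9 bears the chlorine, and C4 bears the aldehyde group. C3 and C2 are both plain methylene carbons.

The forecaster reasoned that the aldehyde group would pull down the empty orbital of the alkene and would speed the reaction up. It thought the chlorine would have only a weak electronic effect and would get in the way at the carbon that has to meet the aldehyde-bearing carbon. The forecaster concluded that the barrier should lie close to that of the parent diene with the same alkene, perhaps somewhat above it. The forecaster expected the bond between the two substituted carbons to be the longer one at the saddle point, and it expected the bond between the two methylene carbons to be the tighter one. In the forecaster's view both new bonds would still be stretched there, and the carbons would be only partly bent toward their final shape. The transition state was guessed to be early.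

Now to the computed geometry. The reacting atoms form a ring of six at the saddle point, in the endo arrangement, with the aldehyde carbonyl s-cis to the reacting double bond beside it and with a single imaginary frequency of 429i cm-1. Between the two unsubstituted carbons the optimised structure has C3-C2 at 2.04 Å at the transition state. On this distance, the forecast of 2.18 Å for C3-C2 came out 0.14 Å too long, which counts as a hit. Between the carbon that carries chlorine and the one that carries the aldehyde group, the calculation finds C9-C4 at 2.59 Å. The forecast of 2.45 Å for C9-C4 came out 0.14 Å too short, which counts as a hit. For reference, the finished ring shows C3-C2 at 1.54 Å at the product end of the path and C9-C4 at 1.53 Å.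

The next question is how far the bonding itself has come. A word on definitions: charges are IAO charges and bond orders are Wiberg bond orders in the IAO basis, at B3LYP-D3(BJ)/def2-SVP. Of the methylene carbons, C3-C2 has covered 46% of the way to its product bond order at the transition state. For the other pair of carbons, C9-C4 has covered 19% of the way to its product bond order. Over both, the two forming bonds have made 33% of their change in bond order on average. As to where the saddle point lies on the way from starting materials to ring, the blind forecast that the transition state would be early holds: the saddle point is early.

What remains is the height of the climb. The convention is this: barriers are counted from the separated molecules; unless something else is named they are given in electronic energy, in the gas phase, at B3LYP-D3(BJ)/def2-TZVP//B3LYP-D3(BJ)/def2-SVP. Splitting the barrier into its parts, the 17.3 kcal/mol of electronic energy to distort partner A, the 10.8 kcal/mol of electronic energy to distort partner B and the electronic interaction energy of -19.4 kcal/mol between them add up to the barrier of 8.7 kcal/mol in electronic energy above the separated molecules at B3LYP-D3(BJ)/def2-SVP in the gas phase. The reaction as a whole comes with a -36.2 kcal/mol reaction energy in electronic energy between the separate, relaxed molecules of the two sides at B3LYP-D3(BJ)/def2-TZVP//B3LYP-D3(BJ)/def2-SVP in the gas phase. For the climb itself the calculation gives a barrier of 13.2 kcal/mol in electronic energy above the separated molecules at B3LYP-D3(BJ)/def2-TZVP//B3LYP-D3(BJ)/def2-SVP in the gas phase. Against that number, the blind forecast of 18.5 kcal/mol for the barrier in electronic energy above the separated molecules at B3LYP-D3(BJ)/def2-TZVP//B3LYP-D3(BJ)/def2-SVP in the gas phase came out 5.3 kcal/mol too high. With the geometries unchanged, a better level, ωB97M-V/def2-TZVP, gives this step a barrier of 16.3 kcal/mol and a reaction energy of -44.9 kcal/mol.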